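Student: When chloroketene meets ethyl vinyl ether, which of the two new ring bonds closes ahead of the other, and how high is the climb?

Tutor: Let us begin with what stands on the reacting atoms. The ketene is `O=[C:4]=[CH:3]Cl`. Its carbon C4 carries the oxygen by a double bond and is joined by a double bond to C3, which bears the chlorine and one hydrogen. The vinyl ether is `CCO[CH:5]=[CH2:9]`. Here C5 bears the ethoxy group, and C9 is the methylene end. The product `CCO[C@@H:5]1[C:4](=O)[C@@H:3](Cl)[CH2:9]1` is a four-membered ring with a keto group. To get there, C4-C5 forms and C3-C9 forms. C3-C4 drops to a single bond, and C5-C9 drops to a single bond as well.

A forecaster who saw only these structures thought it through as follows. The forecaster reasoned that the alkene would attack the central carbon of the ketene. It reasoned that positive charge growing on C5 would be steadied by the ethoxy oxygen (a mistake, since bonding C5 to C4 first would put the charge on C9, out of conjugation with that oxygen), while the negative charge would spread over the former ketene part. The forecaster concluded that C4-C5 would change before C3-C9. It expected a single transition state, with the second bond closing in a separate phase of the descent, so that the path would run in two stages. The forecaster argued that chlorine should sharpen the ketene and ethoxy should sharpen the alkene, so that the climb would be an easy one. It judged that the transition state should be early, since only one bond would be largely made there and the ring would still be open.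

Now we walk the computed path. Two conventions come in here. On energies, unless something else is named, an energy here is an electronic energy at B3LYP-D3(BJ)/def2-SVP in the gas phase, and a barrier is counted from the complex of the two partners. On bonding, by bond order is meant the Wiberg bond order in the IAO basis.

Look at the middle of the stretch and compare the two forming bonds: at 50% of the stretch of the path in which the bonds change the electronic energy at B3LYP-D3(BJ)/def2-SVP in the gas phase is 20.8 kcal/mol above the complex of the two partners, with C3-C9 at 2.40 Å (bond order 0.41), C4-C5 at 1.67 Å (0.69). As to the sequence, the blind forecast that C4-C5 would change before C3-C9 along the path holds: along the path C4-C5 changes before C3-C9.

What is left to do near the product end? Watch C3-C9 in particular: at 97% of the stretch of the path in which the bonds change the electronic energy at B3LYP-D3(BJ)/def2-SVP in the gas phase is 1.6 kcal/mol below the complex of the two partners, with C3-C9 at 1.73 Å (bond order 0.88), C4-C5 at 1.55 Å (0.89). On the shape of the path, the blind forecast that the path would run in two stages does not hold: the path has a single stage.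

Where does the top of the hill lie? The transition state comes at 43% of the stretch of the path in which the bonds change. The blind forecast that the transition state would be early does not hold: judged by how far the bond changes have come, the transition state is central.

That leaves the height you asked about. The calculation finds a barrier in electronic energy above the complex of the two partners at B3LYP-D3(BJ)/def2-SVP in the gas phase that comes to 21.4 kcal/mol. A second energy on the same geometries yields a barrier in electronic energy above the complex of the two partners at ωB97M-V/def2-TZVP//B3LYP-D3(BJ)/def2-SVP in the gas phase that comes to 24.1 kcal/mol. Concerning that height, the blind forecast of 11.0 kcal/mol for the barrier in electronic energy above the complex of the two partners at B3LYP-D3(BJ)/def2-SVP in the gas phase was 10.4 kcal/mol too low.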